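Picture a chemist handed only a drawing: the forecaster saw the structures and the bonds that change, and it saw no computed number of any kind. The drawing is this: `FC(F)(F)[C:3]#[N+:7][O-:6].FC(F)(F)[C:4]1=[CH:9]CCCC1>>FC(F)(F)[C:3]1=[N:7][O:6][C@@H:9]2CCCC[C@:4]12C(F)(F)F`

The step drawn here, read from left to right, is a 1,3-dipolar cycloaddition of a nitrile oxide to an alkene.

Partner A is `[O-:6][N+:7]#[C:3]C(F)(F)F`, which bears C3, O6 and N7, and partner B is `FC(F)(F)[C:4]1=[CH:9]CCCC1`, which bears C4 and C9.

Reading the drawing as anyone making this ring would, C3 carries a trifluoromethyl group and so does C4. C4 and C9 are the two alkene carbons of a six-membered ring, and C9 has one hydrogen. Two bonds form, C3-C4 and O6-C9. C4-C9 drops to a single bond, C3-N7 drops from a triple to a double bond, and a new five-membered ring closes through C3, N7, O6, C9 and C4. The six-membered ring stays in the product, fused to the new ring along C4-C9.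

The forecaster reasoned that the trifluoromethyl group made each partner electron-poor. It reasoned that neither direction of electron flow would be well matched. It expected a further cost from an alkene that is trisubstituted and locked in a ring. The forecaster judged that the barrier should be higher than for a simple alkene with this dipole. The forecaster expected the trifluoromethyl group on C4 to stretch the carbon-carbon contact slightly. The forecaster thought the oxygen the less reactive end of the dipole, and it expected the carbon-oxygen distance to be the longer one. The forecaster pictured long forming bonds and pi systems only moderately distorted, and it concluded that the transition state would be early.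

Now to the calculation. The saddle point comes with a single imaginary frequency of 390i cm-1, and the path has a single stage.

Start with the carbon-carbon contact, where the optimised structure has C3-C4 at 2.26 Å at the transition state. The forecast of 2.25 Å for C3-C4 came out 0.01 Å too short, which counts as a hit. At the oxygen end of the dipole the same structure has O6-C9 at 2.28 Å. The forecast of 2.45 Å for O6-C9 came out 0.17 Å too long. For scale, the finished molecule has C3-C4 at 1.52 Å at the product end of the path and O6-C9 at 1.45 Å.

By bond order is meant the Wiberg bond order in the IAO basis, by charge the IAO charge, at B3LYP-D3(BJ)/def2-SVP. The two new bonds stand with a bond order of 0.29 for C3-C4 at the transition state and a bond order of 0.23 for O6-C9. In the bonds that the partners bring along, the calculation has a bond order of 2.08 for C3-N7, a bond order of 1.55 for C4-C9 and a bond order of 1.45 for O6-N7. C3-C4 has covered 30% of the way to its product bond order, and O6-C9 has covered 26% of the way to its product bond order. The structure has a synchronicity of 0.91 at the transition state. The two forming bonds have made 28% of their change in bond order on average at the transition state. The blind forecast that the transition state would be early holds: the saddle point is early.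

Between the partners, partner B has given up 0.08 e of charge at the transition state, and partner A has taken up 0.08 e of charge at the transition state. On the orbital side, the gap from the HOMO of partner A to the LUMO of partner B at B3LYP-D3(BJ)/def2-SVP, 8.0 eV, is larger than the gap from the HOMO of partner B to the LUMO of partner A at B3LYP-D3(BJ)/def2-SVP, 6.4 eV.

Now the energies. Here the level is ωB97M-V/def2-TZVP//B3LYP-D3(BJ)/def2-SVP in the gas phase, energies are told in electronic energy and a barrier is measured from the complex of the two partners, save where something else is named. Bending the two molecules into shape comes at a price, and the electronic distortion energy of partner A at B3LYP-D3(BJ)/def2-SVP in the gas phase, 20.0 kcal/mol, is larger than that of partner B, 8.5 kcal/mol. Set against that stands an electronic interaction energy of -19.1 kcal/mol between the two distorted partners at the transition state at B3LYP-D3(BJ)/def2-SVP in the gas phase. Over the whole step the calculation has a reaction energy of -48.0 kcal/mol in electronic energy between the minima at the two ends of the path at ωB97M-V/def2-TZVP//B3LYP-D3(BJ)/def2-SVP in the gas phase.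

A first figure for the climb is a barrier of 9.3 kcal/mol in electronic energy above the separated molecules at B3LYP-D3(BJ)/def2-SVP in the gas phase. The second figure is a barrier of 19.9 kcal/mol in electronic energy above the complex of the two partners at ωB97M-V/def2-TZVP//B3LYP-D3(BJ)/def2-SVP in the gas phase. The blind forecast of 17.0 kcal/mol for the barrier in electronic energy above the complex of the two partners at ωB97M-V/def2-TZVP//B3LYP-D3(BJ)/def2-SVP in the gas phase came out 2.9 kcal/mol too low.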